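`O=[C:7]=[CH:4]C(F)(F)F.FC(F)(F)C=[C:5]=[O:3]`

I start with what is drawn. Two copies of the same molecule, `O=C=CC(F)(F)F`. Each is a ketene with a trifluoromethyl group on its terminal carbon. In the first copy that carbon is C4, and C7 beside it carries the oxygen. In the second copy I need the other end, the central carbon C5 and its oxygen O3. The product is `O=[C:7]1[O:3]/[C:5](=C/C(F)(F)F)[C@@H:4]1C(F)(F)F`. C4-C5 forms and C7-O3 forms, and that closes a ring. The drawn product ring has four members, three carbons and one oxygen. One trifluoromethyl group stays on C4. The other ends up on the alkene outside the ring.

How high is the climb? The forecaster reasoned that the two ketenes would approach crossed, which should ease a thermal closure of this kind. It reasoned that the trifluoromethyl group on C4 would make that carbon a weaker nucleophile. The same group on the partner was expected to drain the enolate-like fragment as it develops, and both effects should push the barrier up. Against that, the forecaster thought C5 would accept C4 more readily. Contact between the two trifluoromethyl groups was expected to cost something as well. For the reaction energy, the forecaster argued that trading two cumulated double bonds for two single bonds, a carbonyl and an alkene should pay. It expected the small ring to take away part of that gain.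

Now I need a convention: unless something else is named, an energy here is an electronic energy at ωB97M-V/def2-TZVP on geometries from B3LYP-D3(BJ)/def2-SVP in the gas phase, and a barrier is counted from the separated molecules. For this saddle point I get a barrier in electronic energy above the separated molecules at ωB97M-V/def2-TZVP//B3LYP-D3(BJ)/def2-SVP in the gas phase that comes to 23.2 kcal/mol. On the height, the blind forecast of 24.0 kcal/mol for the barrier in electronic energy above the separated molecules at ωB97M-V/def2-TZVP//B3LYP-D3(BJ)/def2-SVP in the gas phase was 0.8 kcal/mol too high, which counts as a hit. Across the whole step the calculation finds a -25.4 kcal/mol reaction energy in electronic energy between the separate, relaxed molecules of the two sides at ωB97M-V/def2-TZVP//B3LYP-D3(BJ)/def2-SVP in the gas phase. The blind forecast of -18.0 kcal/mol for the reaction energy in electronic energy between the separate, relaxed molecules of the two sides at ωB97M-V/def2-TZVP//B3LYP-D3(BJ)/def2-SVP in the gas phase was 7.4 kcal/mol too high.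

I move the zero next. The two partners form a complex, and from it the same saddle point has a barrier in electronic energy above the complex of the two partners at ωB97M-V/def2-TZVP//B3LYP-D3(BJ)/def2-SVP in the gas phase that comes to 26.7 kcal/mol. At the geometry's own level, counted from the complex of the two partners the barrier in electronic energy at B3LYP-D3(BJ)/def2-SVP in the gas phase is 5.5 kcal/mol higher than counted from the separated molecules. One caution: in a basis of this size each partner borrows the other's basis functions once the two are close, which lowers the complex and the transition state by a few kcal/mol against the separated molecules (basis-set superposition).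

Now I keep the geometries and change only the method. Side by side, the barrier in electronic energy above the separated molecules in the gas phase, always with the saddle point and the minima on both sides as optimised at B3LYP-D3(BJ)/def2-SVP, comes to 20.5 kcal/mol at B3LYP-D3(BJ)/def2-SVP, 25.1 kcal/mol at B3LYP-D3(BJ)/def2-TZVP, 24.3 kcal/mol at ωB97X-D/6-311+G(d,p), 21.7 kcal/mol at ωB97X-D/def2-SVP and 23.2 kcal/mol at ωB97M-V/def2-TZVP. Against the geometry's own level, set against B3LYP-D3(BJ)/def2-SVP, B3LYP-D3(BJ)/def2-TZVP//B3LYP-D3(BJ)/def2-SVP raises the barrier, counted from the separated molecules, by 4.6 kcal/mol, both in electronic energy in the gas phase. With the other functional, set against B3LYP-D3(BJ)/def2-SVP, ωB97X-D/def2-SVP//B3LYP-D3(BJ)/def2-SVP raises the barrier, counted from the separated molecules, by 1.2 kcal/mol, both in electronic energy in the gas phase. And with that functional's other basis, set against B3LYP-D3(BJ)/def2-SVP, ωB97X-D/6-311+G(d,p)//B3LYP-D3(BJ)/def2-SVP raises the barrier, counted from the separated molecules, by 3.7 kcal/mol, both in electronic energy in the gas phase.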